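Take the bonds to break in `O=[C:9]1[CH2:3]/[C:1](=C\Cc2ccccc2)[O:2]1>>O=[C:9]=[CH2:3].C(Cc1ccccc1)=[C:1]=[O:2]`: C3-C1 and C9-O2. The step drawn here, read from left to right, is a [2+2] cycloreversion of a 4-alkylidene beta-lactone to two ketenes. The starting material `O=[C:9]1[CH2:3]/[C:1](=C\Cc2ccccc2)[O:2]1` is a four-membered ring of C1, O2, C9 and C3. C9 is the lactone carbonyl carbon: it is bonded to the ring oxygen O2, to the ring methylene C3 and to a carbonyl oxygen outside the ring. C1 is the other ring carbon on O2, and it carries a double bond to a carbon outside the ring, which bears one hydrogen and a benzyl group. The two bonds that break lie opposite each other in the ring. C3-C9 rises to a double bond, which gives `[CH2:3]=[C:9]=O`, the unsubstituted ketene, with C3 as its methylene end and C9 as its central carbon. O2-C1 rises to a double bond as well, which gives `[O:2]=[C:1]=CCc1ccccc1`, the ketene with C1 as its central carbon and the benzyl group on its carbon end. Barriers are told in electronic energy, at B3LYP-D3(BJ)/def2-SVP; the zero of every barrier is the reactant at its lowest located minimum; nothing was optimised in a solvent model: the gas-phase geometries are kept, and the energy in such a model is computed on them as they are. This step has a barrier of 48.9 kcal/mol in the gas phase and one of 47.0 kcal/mol in a conductor-like polarizable continuum model of toluene, a shift of -1.9 kcal/mol with the change of medium. Across the 55 steps counted in this class, a median shift of -2.5 kcal/mol is found, and a span of -3.6 kcal/mol to -1.5 kcal/mol for eight of ten; this step belongs to those counted and lies within that span. Where a further step of this class comes in, take 2.5 kcal/mol off the value in the gas phase, and the result estimates that step's barrier in the conductor-like model of toluene, the margin being 1.1 kcal/mol (so far does the span reach from its median); that margin is on the change of medium alone. This step's barrier by the rule is 48.9 kcal/mol less 2.5 kcal/mol, which is 46.4 kcal/mol, beside 47.0 kcal/mol computed in the conductor-like model of toluene; the gap, 0.6 kcal/mol, lies inside the margin; the barrier in the gas phase, left as it is, lies 1.9 kcal/mol from the value computed in the conductor-like model of toluene.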